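The question: how high is the barrier of the step `[H]/[N:5]=[CH:7]/N.[H]/N=C\[NH:2][NH2:3]>>[H]/N=C\[N:2]=[N:3]/[H].N[CH2:7][NH2:5]`, what does each of three levels of theory give for it, and what reaction energy goes with each level?

Two bonds must form, C7-H2 and N5-H3, and two must break, H2-N2 and H3-N3. Reading the labels, H2 leaves N2 and ends on C7, while H3 leaves N3 and ends on N5. One hydrogen thus ends on carbon and the other on nitrogen. N2-N3 rises to a double bond. C7-N5 drops to a single bond, and the amino group on C7 stays in place. The molecule `[H]/N=C\[NH:2][NH2:3]` gives up both hydrogens from its two neighbouring nitrogens and becomes `[H]/N=C\[N:2]=[N:3]/[H]`. The molecule `[H]/[N:5]=[CH:7]/N` takes them up across its carbon-nitrogen double bond and becomes `N[CH2:7][NH2:5]`. At the saddle point the reacting atoms form a ring of six atoms: C7, H2, N2, N3, H3 and N5.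

The saddle point and the minima on both sides were optimised at B3LYP-D3(BJ)/def2-SVP in the gas phase. Every other level is a single point on those geometries. Three things are open. What does the dispersion term do to this barrier? What does going to ωB97M-V/def2-TZVP do to it? And how high does the barrier stand at each level?

Energies are given in electronic energy at B3LYP-D3(BJ)/def2-SVP in the gas phase, unless something else is named, and a barrier is counted from the separated molecules.

Start with the dispersion term. At B3LYP-D3(BJ)/def2-SVP, in electronic energy, the D3(BJ) dispersion term lowers the barrier, counted from the separated molecules, by 5.2 kcal/mol. The remaining level brings a different functional and a different basis set. Set against B3LYP-D3(BJ)/def2-SVP, ωB97M-V/def2-TZVP//B3LYP-D3(BJ)/def2-SVP raises the barrier, counted from the separated molecules, by 10.9 kcal/mol, both in electronic energy in the gas phase.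

Now the barriers themselves, in the same order of levels, beginning with the geometry's own. Keeping the structures of the saddle point and of the minima on both sides as B3LYP-D3(BJ)/def2-SVP gave them, the barrier in electronic energy above the separated molecules in the gas phase is 47.9 kcal/mol at B3LYP-D3(BJ)/def2-SVP, 53.1 kcal/mol at B3LYP/def2-SVP and 58.8 kcal/mol at ωB97M-V/def2-TZVP.

Now the reaction energies, for the same three levels and in the same order. For the two reactants going over to the two products, the calculation arrives at a reaction energy in electronic energy between the separate, relaxed molecules of the two sides at B3LYP-D3(BJ)/def2-SVP in the gas phase that comes to 26.6 kcal/mol. Next comes a reaction energy in electronic energy between the separate, relaxed molecules of the two sides at B3LYP/def2-SVP//B3LYP-D3(BJ)/def2-SVP in the gas phase that comes to 26.4 kcal/mol. The third entry is a reaction energy in electronic energy between the separate, relaxed molecules of the two sides at ωB97M-V/def2-TZVP//B3LYP-D3(BJ)/def2-SVP in the gas phase that comes to 24.6 kcal/mol.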